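The forecaster could see the two drawn reactants, the two drawn products, the list of bonds that change and the setting of the calculation; it could see no energy, no distance and no bond order. The reaction is `[H]/N=C(C)/[C:4](C)=[N:3]/[H].C[CH2:7][CH3:5]>>C[CH:7]=[CH2:5].[H]/N=C(\C)[CH:4](C)[NH2:3]`. The reactants are the diimine `[H]/N=C(C)/[C:4](C)=[N:3]/[H]` and propane, `C[CH2:7][CH3:5]`; the products are propene, `[CH2:5]=[CH:7]C`, and the amino imine `[H]/N=C(\C)[CH:4](C)[NH2:3]`. Read off the drawn structures, two hydrogen atoms change hands. H5 is bonded to the terminal carbon C5 in the reactant and to the nitrogen N3 in the product: C5-H5 breaks and H5-N3 forms. H7 is bonded to the central carbon C7 in the reactant and to the imine carbon C4 in the product: C7-H7 breaks and H7-C4 forms. Between the same two pictures C7-C5 rises to a double bond and C4-N3 drops to a single bond. The second imine group of the diimine is drawn unchanged on both sides. The six reacting atoms C5, C7, H7, C4, N3 and H5 form a ring at the transition state.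

The forecaster reasoned that propane is a plain alkane whose two strong bonds to hydrogen would have to stretch with no heteroatom to assist them. It reasoned that the new carbon-carbon double bond and the saturation of one imine would not fully repay that cost. The barrier was therefore expected to be large. The forecaster thought that the products should lie above the reactants, so that the transition state should look like the products and be late. Both hydrogens were expected to stand close to their new partners. The forecaster argued that the new bond to nitrogen should be fairly short, and that the new bond to C4 should be somewhat longer since it judged carbon to be the larger atom and a hydride-like transfer to carbon to be the slower one.

The energies are electronic energies at B3LYP-D3/TZVP in the gas phase, each side as the set optimised it, each molecule on its own: the energies and the saddle point come from the RGD1 data set, which assigned the saddle point to this reaction with a trained classifier and reports no path followed from it at a DFT level. Ours are the bond orders (Wiberg, IAO basis) and the IAO charges, at B3LYP-D3(BJ)/def2-SVP on the set's geometries.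

The geometry of the ring comes before the energies. For the hydrogen that goes to carbon, the optimised saddle point has an H7-C4 distance of 1.49 Å at the transition state, with a C7-H7 distance of 1.27 Å on its other side. The forecast of 1.40 Å for H7-C4 was 0.09 Å too short, which counts as a hit. The hydrogen that goes to nitrogen shows an H5-N3 distance of 1.16 Å and a C5-H5 distance of 1.57 Å. On this second distance: the forecast of 1.25 Å for H5-N3 was 0.09 Å too long, which counts as a hit.

The bond orders say what share of each change these lengths stand for. At the nitrogen side of the ring, H5-N3 stands at 68% of its change in bond order, and C5-H5 stands at 70% of its change in bond order. At the carbon side, H7-C4 stands at 37% of its change in bond order, and C7-H7 stands at 40% of its change in bond order. The two bonds that only change their order appear as C7-C5 with a bond order of 1.31 and C4-N3 with a bond order of 1.29. Over the ring, the four forming and breaking bonds have made 54% of their change in bond order on average. As to where the saddle point stands between the two sides, the blind forecast that the transition state would be late does not hold: the transition state is central.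

Now the energies. The calculation finds a reaction energy that comes to 9.7 kcal/mol. For the way back there is a reverse barrier above the separate products that comes to 34.9 kcal/mol. In the forward direction the saddle point has a barrier above the separate reactants that comes to 44.6 kcal/mol. The blind forecast of 50.0 kcal/mol for the barrier was 5.4 kcal/mol too high. A second calculation, at the more reliable ωB97M-V/def2-TZVP//B3LYP-D3(BJ)/def2-SVP and with each molecule at its lowest located minimum, gives this step a forward barrier of 52.4 kcal/mol.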